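Start at the reactant end of the path, before any bond has started to change, and write the reaction down as drawn: `CC(C)[C:1](=[O:9])[CH:6]=[C:5]=[O:7].[CH2:3]=[O:4]>>CC(C)[C:1]1=[CH:6][C:5](=[O:7])[O:4][CH2:3][O:9]1`. The step drawn here, read from left to right, is a [4+2] cycloaddition of an alpha-oxoketene with a carbonyl compound to a 1,3-dioxin-4-one.

On the left stand two molecules. One is a ketene with a ketone next to it. Read it from the isopropyl end: C1 is the ketone carbon, it carries the isopropyl group and is double-bonded to O9, and its remaining bond goes to C6. C6 carries one hydrogen and is double-bonded to C5, and C5 is double-bonded to O7, which gives the ketene unit C6, C5, O7. The other molecule is formaldehyde: C3 carries two hydrogens and is double-bonded to O4. Apart from the isopropyl group on C1 and the hydrogen on C6, the ketene carries no substituent at these atoms, and C3 bears its two hydrogens and nothing else.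

What has to happen can be read from the two sides of the drawing. Two bonds form: O9-C3 joins the ketone oxygen to the formaldehyde carbon, and C5-O4 joins the ketene carbon to the formaldehyde oxygen. So O9, C1, C6 and C5 supply four atoms of the new ring, and C3 and O4 supply the other two. The product is a ring of six atoms, running C1, C6, C5, O4, C3, O9 and back to C1.

Around that ring the drawing moves its double bonds. O9-C1 drops to a single bond, C6-C5 drops to a single bond, C3-O4 drops to a single bond, and C1-C6 rises to a double bond. C5-O7 is drawn as a carbon-oxygen double bond on both sides, and on the right it is the ring carbonyl.

In the product, C3 stands between O4 and O9 and still carries its two hydrogens. C1 carries the isopropyl group, O9 and the double bond to C6. C6 keeps its one hydrogen. The three carbons C1, C6 and C5 stay joined in a row from one side of the drawing to the other.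

A bond's progress is the share made of its change in Wiberg bond order from end to end of the path; the energies, electronic, in the gas phase, at B3LYP-D3(BJ)/def2-SVP, count from the complex of the two partners. The step has a barrier of 4.6 kcal/mol and a reaction energy of -30.4 kcal/mol. The saddle point in numbers: O9-C3 2.18 Å (bond order 0.17) and C5-O4 2.19 Å (bond order 0.16). There the two forming bonds have come 16% of their way on the mean; in its class, 179 steps computed alike, the median is 23% and eight of ten lie between 17% and 31%: this step lies at the lower edge of that span, within a point of its end. These steps split at their median reaction energy, -23.6 kcal/mol: the more downhill half has its saddle points at a median of 21%, the other half at 26%: in this class the bonds have come less far at the saddle points of the more downhill steps; this step is of the more downhill half. Its class beside two others computed alike, in the order of their median reaction energies; each gives that median and the median of how far the bonds have come at the saddle points: 789 steps of the kind a 1,3-dipolar cycloaddition of a nitrile sulfide to an alkene: -35.1 kcal/mol, 27%; this step's own class, 179 steps: -23.6 kcal/mol, 23%; 78 steps of the kind a selenoxide syn elimination: -6.5 kcal/mol, 46%. In this step's class the bonds have come within 8 points of the class's median in eight of ten or more of the steps: so much to allow for on a next step of the class; less far the more downhill that next step is. At the more reliable ωB97M-V/def2-TZVP the median reaction energy for the 1,3-dipolar cycloaddition of a nitrile sulfide to an alkene would be about -45 kcal/mol in place of -35.1 kcal/mol.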